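The structures in `C[c:4]1o[c:8](C)[cH:5][cH:1]1.FC(F)[CH:3]=[O:6]>>C[C@:4]12O[C@:8](C)([CH:5]=[CH:1]1)[O:6][C@@H:3]2C(F)F` show a methyl group on each of C4 and C8, the two ring carbons bonded to the ring oxygen, and a difluoromethyl group on C3, the carbonyl carbon whose oxygen is O6. Two bonds form, C4-C3 and C8-O6. C3-O6, C4-C1 and C5-C8 each drop to a single bond, and C1-C5 rises to a double bond.

The step drawn here, read from left to right, is a hetero-Diels-Alder reaction of a diene with a heterodienophile.

The forecaster expected a barrier above that of an activated alkene partner because the ring would have to give up its stabilization and the carbonyl would be a reluctant partner. It reasoned that trading the carbonyl pi bond and a ring pi bond for two new single bonds would return less energy than an all-carbon cycloaddition would. The forecaster concluded that the step should release only a small net energy.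

For the height of the climb, energies are given in electronic energy at ωB97M-V/def2-TZVP//B3LYP-D3(BJ)/def2-SVP in the gas phase and a barrier is counted from the separated molecules, unless something else is named. The calculation finds a 13.1 kcal/mol barrier at ωB97M-V/def2-TZVP//B3LYP-D3(BJ)/def2-SVP in the gas phase, in electronic energy, above the separated molecules. The blind forecast of 24.0 kcal/mol for the barrier in electronic energy above the separated molecules at ωB97M-V/def2-TZVP//B3LYP-D3(BJ)/def2-SVP in the gas phase came out 10.9 kcal/mol too high.

Zero-point energy is the vibrational energy that a molecule keeps even in its lowest vibrational state. With that term included, the climb comes out as a 14.8 kcal/mol barrier at ωB97M-V/def2-TZVP//B3LYP-D3(BJ)/def2-SVP in the gas phase, in electronic energy with zero-point energy, above the separated molecules. Going from electronic energy to electronic energy with zero-point energy at B3LYP-D3(BJ)/def2-SVP in the gas phase raises the barrier, counted from the separated molecules, by 1.7 kcal/mol. The next kind of energy brings a 13.8 kcal/mol barrier at ωB97M-V/def2-TZVP//B3LYP-D3(BJ)/def2-SVP in the gas phase, in enthalpy, above the separated molecules. Free energy then gives a 28.4 kcal/mol barrier at ωB97M-V/def2-TZVP//B3LYP-D3(BJ)/def2-SVP in the gas phase, in free energy (harmonic, 1 atm), above the separated molecules. Going from electronic energy to free energy (harmonic, 1 atm) at B3LYP-D3(BJ)/def2-SVP in the gas phase raises the barrier, counted from the separated molecules, by 15.3 kcal/mol. Treating the low modes separately yields a 28.6 kcal/mol barrier at ωB97M-V/def2-TZVP//B3LYP-D3(BJ)/def2-SVP in the gas phase, in free energy (low modes after Grimme, 1 atm), above the separated molecules. The other standard state yields a 26.5 kcal/mol barrier at ωB97M-V/def2-TZVP//B3LYP-D3(BJ)/def2-SVP in the gas phase, in free energy (harmonic, 1 M), above the separated molecules, and with the low modes treated as well the saddle point shows a 26.7 kcal/mol barrier at ωB97M-V/def2-TZVP//B3LYP-D3(BJ)/def2-SVP in the gas phase, in free energy (low modes after Grimme, 1 M), above the separated molecules.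

The next question is the method applied to fixed geometries. Level after level on the same structures (the saddle point and the minima on both sides, from B3LYP-D3(BJ)/def2-SVP), the barrier in electronic energy above the separated molecules in the gas phase reads 10.9 kcal/mol at B3LYP-D3(BJ)/def2-SVP, 17.9 kcal/mol at B3LYP/6-31G(d), 16.6 kcal/mol at ωB97X-D/def2-TZVP and 13.1 kcal/mol at ωB97M-V/def2-TZVP. For one of these methods, with B3LYP-D3(BJ)/def2-SVP as the reference, B3LYP/6-31G(d)//B3LYP-D3(BJ)/def2-SVP gives a barrier, counted from the separated molecules, that is 7.0 kcal/mol higher, in electronic energy in the gas phase. For another, with B3LYP-D3(BJ)/def2-SVP as the reference, ωB97X-D/def2-TZVP//B3LYP-D3(BJ)/def2-SVP gives a barrier, counted from the separated molecules, that is 5.7 kcal/mol higher, in electronic energy in the gas phase.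

Solvent enters last. At B3LYP-D3(BJ)/def2-SVP, in electronic energy, a conductor-like polarizable continuum model of acetonitrile in place of the gas phase moves the barrier, counted from the separated molecules, by 0.8 kcal/mol: the two values count as about the same, and at B3LYP-D3(BJ)/def2-SVP, in electronic energy, the SMD (solvation model based on density) continuum model of acetonitrile in place of the gas phase moves the barrier, counted from the separated molecules, by 0.3 kcal/mol: the two values count as about the same. For the second medium, at B3LYP-D3(BJ)/def2-SVP, in electronic energy, a conductor-like polarizable continuum model of toluene in place of the gas phase moves the barrier, counted from the separated molecules, by 0.4 kcal/mol: the two values count as about the same, and at B3LYP-D3(BJ)/def2-SVP, in electronic energy, the SMD (solvation model based on density) continuum model of toluene in place of the gas phase moves the barrier, counted from the separated molecules, by 0.4 kcal/mol: the two values count as about the same.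

The step leads to the bicyclic product. The path has a reaction energy of -2.4 kcal/mol at ωB97M-V/def2-TZVP//B3LYP-D3(BJ)/def2-SVP in the gas phase, in electronic energy, between the minima at the two ends of the path. It also has a reaction energy of 4.4 kcal/mol at B3LYP-D3(BJ)/def2-SVP in the gas phase, in electronic energy, between the minima at the two ends of the path. The step shows a reaction energy of -8.1 kcal/mol at ωB97M-V/def2-TZVP//B3LYP-D3(BJ)/def2-SVP in the gas phase, in electronic energy, between the separate, relaxed molecules of the two sides. The blind forecast of -5.0 kcal/mol for the reaction energy in electronic energy between the separate, relaxed molecules of the two sides at ωB97M-V/def2-TZVP//B3LYP-D3(BJ)/def2-SVP in the gas phase came out 3.1 kcal/mol too high.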